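Exam question: when `C[C:1](C)=[S+:6][O-:8]` meets `C[C:5]#[C:4]c1ccoc1`, which of the two possible ring closures has the lower barrier, and how do the two transition states compare?

Both paths start from these same two molecules, and they differ in which alkyne carbon goes to which end of the unit C1, S6, O8. In the sulfur-containing molecule, C1 carries two methyl groups and is drawn with a double bond to S6. S6 bears a formal positive charge and is bonded to O8, which bears a formal negative charge. In the other molecule, C4 carries the furan ring, C5 carries a methyl group, and a triple bond joins C4 and C5.

Path 1 is drawn as `C[C:1](C)=[S+:6][O-:8].C[C:5]#[C:4]c1ccoc1>>C[C:1]1(C)[S:6][O:8][C:4](c2ccoc2)=[C:5]1C`. Here C1-C5 forms and O8-C4 forms, giving `C[C:5]1=[C:4](c2ccoc2)[O:8][S:6][C:1]1(C)C`. The carbon with the methyl group is now bonded to C1, and the carbon with the furan ring is bonded to O8.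

Path 2 is drawn as `C[C:1](C)=[S+:6][O-:8].C[C:5]#[C:4]c1ccoc1>>C[C:1]1(C)[S:6][O:8][C:5](C)=[C:4]1c1ccoc1`. Here C1-C4 forms and O8-C5 forms, giving `C[C:5]1=[C:4](c2ccoc2)[C:1](C)(C)[S:6][O:8]1`. The carbon with the furan ring is now bonded to C1, and the carbon with the methyl group is bonded to O8.

Each product holds a ring of five atoms: C1, S6, O8 and the two former alkyne carbons. In each, C1-S6 drops to a single bond, and a double bond joins C4 and C5. The furan ring takes part in neither new bond, and each product carries no formal charges. The two products are isomers, and they differ only in the places of the furan ring and the methyl group on the ring double bond.

Progress along a path is read here from bond orders, and by bond order is meant the Wiberg bond order in the IAO basis, at B3LYP-D3(BJ)/def2-SVP. Three questions are open. How far have the two new bonds come at each transition state? How high is each barrier above the common starting point? In what do the two transition states differ?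

On each path the reacting atoms form a ring of five atoms at the transition state. Take path 1: C1-C5 has made 37% of its change in bond order at the transition state of path 1, and O8-C4 has made 25% of its change in bond order. Path 2 pairs the atoms the other way round: C1-C4 has made 29% of its change in bond order at the transition state of path 2, and O8-C5 has made 33% of its change in bond order.

Now the heights of the two barriers. For these, barriers are counted from the separated molecules; unless something else is named they are given in electronic energy, in the gas phase, at ωB97M-V/def2-TZVP//B3LYP-D3(BJ)/def2-SVP. Both paths therefore share one zero, the two molecules drawn at the start. Set side by side, from path 2 to path 1 the barrier in electronic energy above the separated molecules at ωB97M-V/def2-TZVP//B3LYP-D3(BJ)/def2-SVP in the gas phase goes up by 2.2 kcal/mol, from 23.7 kcal/mol to 25.9 kcal/mol. Path 2 is favoured over path 1, of the paths computed.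

In what do the two transition states differ? The position along the path comes up for comparison here: the transition state is early in both paths, and the mean share of their change in bond order that the two forming bonds have made at the transition state of path 2, 31%, and that at the transition state of path 1, 31%, are about the same. How evenly do the two new bonds progress at each saddle point? The synchronicity at the transition state of path 2, 0.94, is larger than that at the transition state of path 1, 0.80. And how do the two new bonds of path 2 stand against each other at its saddle point? At the transition state of path 2, O8-C5 and C1-C4 are about equally far along.

That leaves the two products. Turning to them, the reaction energy in electronic energy between the separate, relaxed molecules of the two sides at ωB97M-V/def2-TZVP//B3LYP-D3(BJ)/def2-SVP in the gas phase on path 1, -45.1 kcal/mol, is higher than that on path 2, -47.4 kcal/mol. Finally, the barriers can be read at the level that supplied the geometries: the barrier in electronic energy above the separated molecules at B3LYP-D3(BJ)/def2-SVP in the gas phase on path 2, 13.9 kcal/mol, is lower than that on path 1, 15.7 kcal/mol.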